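Let us start with what the board shows. On the left we have `C/[N:6]=[N+:9](\C)[N-:2]C(=O)C(F)(F)F`, a chain of three nitrogens. N6 at one end carries a methyl group and is drawn double-bonded to N9, which has a methyl group of its own and the formal positive charge. N2 at the other end has the formal negative charge and the trifluoroacetyl group. The partner is `Cl[C:1]#[CH:5]`, an alkyne with chlorine on C1 and hydrogen on C5. The two ends of the chain, N6 and N2, have to reach the two ends of the triple bond, and a ring of five closes, made of three nitrogens and two carbons.

We can line these ends up in two ways, and we get two different rings. On path 1, N6-C5 and N2-C1 form, and we arrive at `C[N:6]1[CH:5]=[C:1](Cl)[N:2](C(=O)C(F)(F)F)[N:9]1C`, where the carbon with the chlorine is bonded to the acylated N2. On path 2, N6-C1 and N2-C5 form, as we can write out in full: `C/[N:6]=[N+:9](\C)[N-:2]C(=O)C(F)(F)F.Cl[C:1]#[CH:5]>>C[N:6]1[N:9](C)[N:2](C(=O)C(F)(F)F)[CH:5]=[C:1]1Cl`. In that ring the carbon with the chlorine is bonded to N6, and C5 with its hydrogen stands next to N2. On either path, N6-N9 drops to a single bond and the triple bond C1-C5 becomes a double bond.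

What would one guess from the structures alone? The forecaster reasoned that the trifluoroacetyl group would pull the lone pair of N2 into the carbonyl, which would leave N6 as the stronger nucleophilic end of the dipole. It thought that the accepting orbital of the alkyne would be concentrated on C5 and that chlorine would stabilise negative charge on C1. The forecaster judged that N6 with C5 and N2 with C1 would be the electronically preferred pairing. It argued that chlorine beside the acylated N2 on path 1 should cost something, and that the cost should be too slight to overturn the orbital preference. The forecaster expected that path 1 would have the lower barrier, and that this cost would trim the margin.

Unless something else is named, an energy here is an electronic energy at ωB97M-V/def2-TZVP on geometries from B3LYP-D3(BJ)/def2-SVP in the gas phase, and a barrier is counted from the separated molecules. As for the ranking of the two barriers, the blind forecast that path 1 would have the lower barrier does not hold: the barrier in electronic energy above the separated molecules at ωB97M-V/def2-TZVP//B3LYP-D3(BJ)/def2-SVP in the gas phase on path 2, 12.5 kcal/mol, is lower than that on path 1, 13.9 kcal/mol. The blind forecast of 2.0 kcal/mol for the gap by which path 1 would lie below the other, both barriers taken in electronic energy above the separated molecules at ωB97M-V/def2-TZVP//B3LYP-D3(BJ)/def2-SVP in the gas phase, came out 3.4 kcal/mol too large.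

In the calculation, the barrier in electronic energy above the separated molecules at ωB97M-V/def2-TZVP//B3LYP-D3(BJ)/def2-SVP in the gas phase of path 2 lies 1.4 kcal/mol below that of path 1, and path 2 is favoured over path 1, of the paths computed.

Next we ask what the transition states themselves look like. On either path the reacting atoms form a ring of five atoms. By bond order is meant the Wiberg bond order in the IAO basis, by charge the IAO charge, at B3LYP-D3(BJ)/def2-SVP. The transition state is early in both paths. The two paths are about the same in the mean share of their change in bond order that the two forming bonds have made, the charge on N6 and the charge on N2, all at the transition state.

So what differs between the two? One quantity to put on the board is the synchronicity. The synchronicity at the transition state of path 1, 0.90, is smaller than that at the transition state of path 2, 0.99. Of path 2 we can add that N2-C5 and N6-C1 are about equally far along at the transition state of path 2.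

Then we turn to the two carbons of the former triple bond, taking the hydrogen-bearing carbon and then the chlorine-bearing one. Path 1 has a charge of -0.23 e on C5 at the transition state of path 1 and a charge of -0.09 e on C1. Path 2 has a charge of -0.19 e on C5 at the transition state of path 2 and a charge of -0.12 e on C1.

For the two rings at the end of the paths, the reaction energy in electronic energy between the separate, relaxed molecules of the two sides at ωB97M-V/def2-TZVP//B3LYP-D3(BJ)/def2-SVP in the gas phase on path 2, -66.9 kcal/mol, is lower than that on path 1, -63.2 kcal/mol. The calculation adds that the barrier in electronic energy above the separated molecules at B3LYP-D3(BJ)/def2-SVP in the gas phase on path 1, 8.3 kcal/mol, is higher than that on path 2, 6.3 kcal/mol.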